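What can be read off the drawing, before any energy is asked for? The step is drawn as `Clc1ccccc1[C:8]#[N+:9][O-:6].CO[C:7]#[C:3]C>>CO[c:7]1[o:6][n:9][c:8](-c2ccccc2Cl)[c:3]1C`. C8 carries a phenyl ring with a chlorine on the ortho position and is joined through N9 to O6. In the other partner, C7 bears a methoxy group and C3 bears a methyl group. Two bonds form, C8-C3 and O6-C7. The product, `COc1onc(-c2ccccc2Cl)c1C`, is drawn with a five-membered ring. As drawn, from left to right, this step is a 1,3-dipolar cycloaddition of a nitrile oxide to an alkyne.

What might be guessed from these structures alone? The forecaster reasoned that the methoxy oxygen would donate into the triple bond and leave C3 nucleophilic and C7 electron-poor. The forecaster judged O6 nucleophilic and C8 electrophilic, so the pairing of C3 with C8 and of O6 with C7 should lower the barrier. It also expected the substituents on both alkyne carbons and the ortho chlorine to push the other way. The forecaster expected a strongly exothermic step, because two pi bonds would be traded for two sigma bonds, and the new ring would gain stabilisation.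

Which number is meant by the barrier? Unless something else is named, barriers are counted from the separated molecules and given in electronic energy, in the gas phase, at ωB97M-V/def2-TZVP//B3LYP-D3(BJ)/def2-SVP. For this saddle point the calculation finds a 14.8 kcal/mol barrier at ωB97M-V/def2-TZVP//B3LYP-D3(BJ)/def2-SVP in the gas phase, in electronic energy, above the separated molecules. As for that height, the blind forecast of 13.0 kcal/mol for the barrier in electronic energy above the separated molecules at ωB97M-V/def2-TZVP//B3LYP-D3(BJ)/def2-SVP in the gas phase came out 1.8 kcal/mol too low, which counts as a hit.

Is that the height a rate would feel? What of zero-point energy? The calculation arrives at a 15.5 kcal/mol barrier at ωB97M-V/def2-TZVP//B3LYP-D3(BJ)/def2-SVP in the gas phase, in electronic energy with zero-point energy, above the separated molecules. And enthalpy? Here stands a 15.1 kcal/mol barrier at ωB97M-V/def2-TZVP//B3LYP-D3(BJ)/def2-SVP in the gas phase, in enthalpy, above the separated molecules. The free energy of activation is the gap in free energy between the saddle point and its starting point, the quantity that enters the rate of the step. The harmonic treatment yields a 29.1 kcal/mol barrier at ωB97M-V/def2-TZVP//B3LYP-D3(BJ)/def2-SVP in the gas phase, in free energy (harmonic, 1 atm), above the separated molecules. Treating the low modes after Grimme brings a 29.4 kcal/mol barrier at ωB97M-V/def2-TZVP//B3LYP-D3(BJ)/def2-SVP in the gas phase, in free energy (low modes after Grimme, 1 atm), above the separated molecules. The standard state remains to be asked about, and the harmonic treatment now gives a 27.2 kcal/mol barrier at ωB97M-V/def2-TZVP//B3LYP-D3(BJ)/def2-SVP in the gas phase, in free energy (harmonic, 1 M), above the separated molecules. With the low modes after Grimme there stands a 27.5 kcal/mol barrier at ωB97M-V/def2-TZVP//B3LYP-D3(BJ)/def2-SVP in the gas phase, in free energy (low modes after Grimme, 1 M), above the separated molecules.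

Where does the count begin? The two partners can also be taken as a complex. Counted from the complex of the two partners the barrier in electronic energy at B3LYP-D3(BJ)/def2-SVP in the gas phase is 8.6 kcal/mol higher than counted from the separated molecules. Keep basis-set superposition in mind: with a double-zeta basis, partners that sit close use each other's basis functions, so the complex and the saddle point both come out a few kcal/mol too low relative to the separated molecules. That complex is the minimum at the reactant end of the path, a starting point of its own. Counted from it, the calculation has a 21.2 kcal/mol barrier at ωB97M-V/def2-TZVP//B3LYP-D3(BJ)/def2-SVP in the gas phase, in electronic energy, above the complex of the two partners.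

Where does the step lead? The two sides show a reaction energy of -92.9 kcal/mol at ωB97M-V/def2-TZVP//B3LYP-D3(BJ)/def2-SVP in the gas phase, in electronic energy, between the separate, relaxed molecules of the two sides. The blind forecast of -65.0 kcal/mol for the reaction energy in electronic energy between the separate, relaxed molecules of the two sides at ωB97M-V/def2-TZVP//B3LYP-D3(BJ)/def2-SVP in the gas phase came out 27.9 kcal/mol too high. The path itself has a reaction energy of -86.4 kcal/mol at ωB97M-V/def2-TZVP//B3LYP-D3(BJ)/def2-SVP in the gas phase, in electronic energy, between the minima at the two ends of the path.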